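`C=C/[CH:5]=[N+:2](/C)[O-:8].C/[CH:6]=[N:7]/C>>C=C[C@@H:5]1[N:2](C)[O:8][C@@H:6](C)[N:7]1C`

`C/[CH:5]=[N+:2](/C)[O-:8].C/[CH:6]=[N:7]/C>>C[C@@H:5]1[N:2](C)[O:8][C@@H:6](C)[N:7]1C`

The pair shown is made of two reactions of a single class: from left to right as drawn, a 1,3-dipolar cycloaddition of a nitrone to an imine each time.

Both reactions start from the same imine: C6 carries a methyl group, N7 carries a methyl group, and a double bond joins the two atoms. In the vinyl member and in the methyl member alike, that imine stands on the left-hand side beside a nitrone, in which C5 is double-bonded to N2, N2 carries a methyl group and a positive charge, and O8 is bonded to N2 and carries a negative charge. On the right-hand side of each reaction stands one uncharged molecule with a ring of five atoms, running C5, N2, O8, C6, N7. C5-N7 is a new bond and O8-C6 is a new bond. C5-N2 drops to a single bond, N7-C6 drops to a single bond, and the two formal charges are gone. The one group that is changed sits on C5: a vinyl group in the vinyl member, a methyl group in the methyl member. C5 is itself an atom whose bonds change. On the left-hand side the group stands on the double-bonded carbon of the nitrone, and on the right-hand side on the ring carbon between N2 and N7.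

Which member has the lower, that is the more negative, reaction energy is said only for differences above 1.0 kcal/mol; right-hand side less left-hand side, taken between the separate, relaxed molecules of the two sides: that is either member's reaction energy; only the medium changes; the reaction energies stay electronic and at B3LYP-D3(BJ)/def2-SVP; the same structures, those optimised in the gas phase, are used in both media.

In the gas phase the vinyl member shows a reaction energy of -15.0 kcal/mol, the methyl member one of -20.2 kcal/mol; the methyl member's reaction energy is the lower of the two, by 5.2 kcal/mol.

The reaction energies in a conductor-like polarizable continuum model of toluene are -12.1 kcal/mol (the vinyl member) and -17.6 kcal/mol (the methyl member); the difference comes to 5.5 kcal/mol, and the lower value belongs to the methyl member.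

The difference, the methyl member's reaction energy less the vinyl member's, is itself a reaction energy: that of a formal exchange, the methyl member's reaction run forwards and the vinyl member's run backwards.

Putting the conductor-like model of toluene in place of the gas phase shifts the vinyl member's reaction energy by +2.9 kcal/mol and the methyl member's by +2.6 kcal/mol; the difference reads -5.2 kcal/mol in the gas phase and -5.5 kcal/mol in the conductor-like model of toluene and so changes by 0.3 kcal/mol.

For 30 pairs from 44 reactions of the class, signs aside, the median is 2.5 kcal/mol for a reaction energy's shift and 0.2 kcal/mol for a difference's change, and 0.3 kcal/mol bounds the change in eight pairs out of ten; 23 pairs can be ranked in the gas phase, and in the conductor-like model of toluene the ranking is unchanged in 21, reversed in none and lost, as too close, in 2; that count includes this pair.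

In the case of one more pair from this class, the difference in the gas phase serves as the estimate in the conductor-like model of toluene, to within 0.3 kcal/mol eight times out of ten; of the 23 ranked pairs the ranking survives in 21; single reaction energies are shifted at least twice as much, 2.5 kcal/mol against 0.2 kcal/mol in the median; the 0.3 kcal/mol reflects how the differences scatter, not how accurate the continuum model is.

Held against that rule, this pair's difference changes by 0.3 kcal/mol, within the rule's 0.3 kcal/mol; the ranking is the same both times: the methyl member lies lower in the gas phase and in the conductor-like model of toluene.

How often such an estimate holds was counted on some computed cases of the class; for further cases it may hold less often.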